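`C1N(S(=O)(=O)N(C)C)Cc2[c:3]([n:4]n(C(C)=O)c21)[NH:7][C:5]([c:2]1ccccc1)=[O:1]`

Next to the moving bond, C5 carries the carbonyl oxygen O1 and, through C2, a phenyl ring, while N7 carries H7 and the pyrazole carbon C3. That pyrazole holds N4 beside C3, bears an acetyl group on the nitrogen bonded to N4, and is fused to a further ring whose nitrogen carries a dimethylaminosulfonyl group. The whole molecule is `C1N(S(=O)(=O)N(C)C)Cc2[c:3]([n:4]n(C(C)=O)c21)[NH:7][C:5]([c:2]1ccccc1)=[O:1]`. The moving part is C5-N7. The motion is a turn about the carbon-nitrogen bond in an N-aryl amide. Before the turn H7 stands on the side of O1, and after the turn C3 does. Behind both energies and geometries stands OrbMol v2, which is a neural network potential.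

The forecaster read the start as the crowded cis form, with the phenyl ring and the pyrazole on the same side of the amide, where they had to twist and partly stack. The end looked like the usual trans secondary amide, in which the pyrazole could lie almost in the amide plane, O1 could touch the methylene hydrogens of the fused ring, and H7 could sit by the lone pair of N4 in a weak favourable contact. With the dipoles better aligned as well, the forecaster placed the end well below the start. The barrier was traced to breaking the overlap between the lone pair of N7 and the carbonyl, an overlap already weakened by N7 giving density to the electron-poor acetylated pyrazole and by C5 being conjugated with phenyl. Rotation from the stable trans form was therefore judged cheaper than in a simple alkyl amide. The start, as the higher minimum with strain partly relieved on twisting, was given a shorter climb still. At the saddle the forecaster pictured C5-N7 losing its partial double character and stretching, with N7 pyramidalised.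

What barrier does the calculation give? Energies are gas-phase electronic energy, counted from the starting form, save where noted. The rotation costs a barrier of 12.3 kcal/mol in electronic energy. The barrier comes from one initial conformer. For the barrier in electronic energy the forecast stood at 11.5 kcal/mol, 0.8 kcal/mol too low. The calculation also yields a barrier of 11.7 kcal/mol in free energy at 298 K, low modes treated after Grimme and a return barrier of 13.8 kcal/mol in electronic energy. Counted from the start, the final form is 1.5 kcal/mol lower in electronic energy. In free energy at 298 K the end lies at -2.1 kcal/mol against the start. For the end minus the start in electronic energy the forecast was -4.5 kcal/mol, 3.0 kcal/mol too low. The potential approximates ωB97M-V with def2-TZVPD.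

C5-N7 moves from 1.38 Å through 1.45 Å in the transition structure to 1.37 Å. On the axis at the transition state the forecaster said 1.44 Å, which is 0.01 Å too short. C5-O1 moves from 1.21 Å before the turn to 1.20 Å in the transition state and to 1.21 Å after the turn. The torsion angle O1-C5-N7-H7 runs from about 10° before the turn to 68° at the saddle and to about 175° after the turn. At the saddle point H7 and C3 straddle the carbonyl plane and lean toward O1. C5-C2 turns as well on the way. C5-C2 reads 1.48 Å in the transition structure, against 1.50 Å before the turn and 1.50 Å after the turn. Before the turn the twist about C3-N7 (zero when flat) is about 25°, at the transition state about 30°, after the turn about 0°. At the transition state the sum of the three bond angles at N7 comes to about 340°; it is 359° before the turn and 360° after the turn. Just one of the two paths over the top was calculated.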